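`Br[c:7]1[cH:1][cH:2]o[cH:3]1.C1CC1[CH:6]=[O:5]`

Two bonds have to be made here: C2-C6 forms between a ring carbon of the furan and the carbonyl carbon of the aldehyde, and C3-O5 forms between a second ring carbon of the furan and the carbonyl oxygen. Nothing is cut outright, and the remaining changes are changes of bond order. In the drawn furan, C2-C1 and C7-C3 are double bonds, and each drops to a single bond. C1-C7, single in that drawing, rises to a double bond, and C6-O5 drops to a single bond.

The two molecules are `Brc1ccoc1` and `O=CC1CC1`, and the step with its labelled atoms is `Br[c:7]1[cH:1][cH:2]o[cH:3]1.C1CC1[CH:6]=[O:5]>>Br[C:7]1=[CH:1][C@@H:2]2O[C@H:3]1[O:5][C@@H:6]2C1CC1`. The furan has a five-membered ring of four carbons and one oxygen. C2 and C3 are the two carbons bonded to that oxygen, and each carries a hydrogen. C1 is bonded to C2 and carries a hydrogen, while C7 is bonded to C3 and carries the bromine. The bromine therefore sits next to C3, and C1 lies between it and C2. In the aldehyde, C6 is the carbonyl carbon, double-bonded to O5, and it carries one hydrogen and a cyclopropyl group, a three-membered carbon ring attached directly to this reacting atom. The aldehyde contributes two adjacent atoms, C6 and O5, and the furan contributes four, C2, C1, C7 and C3. At the transition state these atoms form a ring of six.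

The product, `Br[C:7]1=[CH:1][C@@H:2]2O[C@H:3]1[O:5][C@@H:6]2C1CC1`, is a bridged bicyclic skeleton of seven ring atoms. C2 and C3 are its bridgeheads, each keeping its hydrogen, and three bridges join them: the furan oxygen alone, the pair C1 and C7, and the pair C6 and O5. The bromine stays on C7 and so stands on the double bond of the product, next to bridgehead C3. The cyclopropyl group stays on C6, which is bonded to bridgehead C2 and to O5. C3 now carries two oxygens, the furan oxygen and O5.

A card of this reaction's class is counted over 33 reactions that we have computed ourselves, each with a path that joins its two ends; each is, as drawn, a hetero-Diels-Alder reaction of a diene with a heterodienophile; all of them are computed here along the path that takes the endo approach, and pair a furan with an aliphatic aldehyde. The level is ωB97M-V/def2-TZVP//B3LYP-D3(BJ)/def2-SVP in the gas phase, the energies are electronic, and a barrier counts from the separated molecules. The card's barriers have a median of 26.1 kcal/mol; eight of ten lie between 14.3 kcal/mol and 28.6 kcal/mol. How far such an estimate carries, the members show: left out in turn and given the median of the others, they are missed by 4.6 kcal/mol on the mean; for 42% of them the estimate lies within two kcal/mol. For this reaction the estimate, the median of the other members, is 26.1 kcal/mol. Calculated, the barrier is 27.9 kcal/mol. That lies inside the span of the card's middle eight tenths. At 1.8 kcal/mol too low, the estimate's miss is smaller than the card's mean error of 4.6 kcal/mol. At the saddle point, C2-C6 measures 1.83 Å to 1.95 Å in eight of ten of the card's reactions, 1.87 Å by the card's estimate and 1.90 Å in the calculation; C3-O5 measures 1.90 Å to 2.07 Å in eight of ten of the card's reactions, 1.98 Å by the card's estimate and 1.96 Å in the calculation. By how far its bonds have changed, this is a central transition state.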